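`C[Si](C)(C)C[B@@H-:5](C)[N+:7](C)=[CH2:4]`

How high is the barrier of this step, and what do I allow for on the next one like it?

Start with what has to be made and broken: H5-C4 has to form and B5-H5 has to break, as drawn in `C[Si](C)(C)C[B@@H-:5](C)[N+:7](C)=[CH2:4]>>C[Si](C)(C)C[B:5](C)[N:7](C)[CH3:4]`. The step drawn here, read from left to right, is a hydride shift from boron to carbon in the Lewis adduct of a borane and an imine. The step starts from the Lewis adduct of the borane and the imine, and the B-N bond stays; the saddle point and the path are computed here for that adduct alone, in the gas phase.

Look at the reactant, `[CH2:4]=[N+:7](C)[B@H-:5](C)C[Si](C)(C)C`. B5 carries four groups: H5, a methyl group, a trimethylsilylmethyl group and N7, and it bears the formal negative charge. N7 bears the formal positive charge; it carries a methyl group and B5, and it is doubly bonded to C4, a methylene end with two hydrogens of its own. B5 and C4 are both bonded to N7, so H5 leaves one neighbour of N7 for the other.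

The product is `C[B:5](C[Si](C)(C)C)[N:7](C)[CH3:4]`. The new H5-C4 bond makes C4 a methyl group, and C4-N7 drops to a single bond. B5 now has three groups and no formal charge, and N7 is neutral, with two methyl groups and B5 on it.

The geometries come from B3LYP-D3(BJ)/def2-SVP; the barriers, electronic energies in the gas phase, count from the reactant at its lowest located minimum. The barrier of this step: 28.2 kcal/mol at M06-2X/def2-TZVP; 27.3 kcal/mol at ωB97M-V/def2-TZVP; the move, -0.9 kcal/mol. The 108 steps of its class computed alike show -0.5 kcal/mol in the median for that change, eight of ten between -0.9 kcal/mol and +0.3 kcal/mol: this step lies at the lower edge of that span. At -0.5 kcal/mol the class's median move adds little, so the allowance matters most; the barrier at ωB97M-V/def2-TZVP of a next step computed alike is estimated by its barrier at M06-2X/def2-TZVP with the class's median added, give or take 0.8 kcal/mol: in eight of ten cases or more a counted step stayed within the allowance. If nothing is added, this step's barrier at M06-2X/def2-TZVP is 0.9 kcal/mol off the one at ωB97M-V/def2-TZVP; adding the median gives 27.7 kcal/mol and leaves 0.4 kcal/mol: within the allowance. This step is one of the 108 steps counted.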